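Bonds to make and break, read off the labels: `N#Cc1cccc(-c2ccc[c:9]([N+:1]#[C-:5])c2)c1>>N#Cc1cccc(-c2ccc[c:9]([C:5]#[N:1])c2)c1`. The step drawn here, read from left to right, is a rearrangement of an isocyanide to a nitrile.

C9-C5 forms, the new bond on the product side, and C9-N1 breaks, gone from that side. The reactant is a biphenyl: two benzene rings joined by one single bond between ring carbons. One ring carries a cyano group, meta to that link. The other ring carries the isocyano group, also meta to the link, and C9 is the ring carbon that bears it. Each ring has six carbons, and between C9 and the carbon of the link stands one ring carbon with a hydrogen. C9 itself has no hydrogen; its neighbours are two ring carbons and N1. In the isocyano group N1 is the atom bound to the ring, with a formal plus charge, and C5 is the outer atom, with a formal minus charge and N1 as its sole partner, joined to it by a triple bond. The product is a biphenyl as well, with a cyano group meta to the link on each ring: the two halves are drawn alike. On this side C9 has C5 as its neighbour outside the ring. C5 is the inner atom of the group, bound to C9 on one side and triple-bonded to N1 on the other, and N1 is the outer atom, with C5 as its sole partner. Neither atom carries a formal charge here.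

All energies are electronic energies in the gas phase; the two levels differ in how the energy is computed, not in the structures: the geometries are those of B3LYP-D3(BJ)/def2-SVP; by reaction energy is meant the difference between the reactant and the product, each at its lowest located minimum. From B3LYP-D3(BJ)/def2-SVP to ωB97M-V/def2-TZVP this step's reaction energy goes from -19.1 kcal/mol to -19.6 kcal/mol: a shift of -0.5 kcal/mol. Among the 192 steps counted for this class, the median shift is -0.5 kcal/mol, with eight of ten between -0.6 kcal/mol and -0.3 kcal/mol; among those counted, this step lies inside that span. For a further step of this class, its reaction energy at B3LYP-D3(BJ)/def2-SVP less 0.5 kcal/mol stands for the one at ωB97M-V/def2-TZVP, allowing 0.2 kcal/mol (how far that span reaches from its median); such a margin covers the move from one level to the other and says nothing of the error left at the second. On this step -19.1 kcal/mol less 0.5 kcal/mol gives -19.6 kcal/mol, which is the value computed at ωB97M-V/def2-TZVP to the tenth.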